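Consider the reactant end of the path, where every bond still stands as drawn on the left of `CC(C)(C)[C:7]#[N+:2][CH2-:9].CC(=O)[C:8]#[CH:6]>>CC(=O)[C:8]1=[CH:6][C:7](C(C)(C)C)=[N:2][CH2:9]1`. As drawn, from left to right, this step is a 1,3-dipolar cycloaddition of a nitrile ylide to an alkyne. In the first partner the tert-butyl group stands on C7, C7 is joined to N2 by a triple bond, and N2, with its formal positive charge, carries C9, a methylene carbon with a formal negative charge. In the second partner a triple bond joins C6, which bears a hydrogen, to C8, which bears the acetyl group.

Reading across the arrow, two bonds form, C7-C6 and C9-C8. They join the partners into a ring of five atoms, running C8, C6, C7, N2, C9 and back to C8. On the right, C7-N2 and C6-C8 are double bonds, the tert-butyl group is still on C7, the acetyl group is still on C8, and C9 is a methylene carbon between N2 and C8 with no formal charge left. What the structures leave open is taken up along the path.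

Throughout this discussion, unless the sentence names something else, read every energy as electronic energy at B3LYP-D3(BJ)/def2-SVP in the gas phase and every barrier as measured from the complex of the two partners. Likewise, by bond order is meant the Wiberg bond order in the IAO basis, by charge the IAO charge.

Take the pairs C7 with C6 and C9 with C8, the atoms of the new bonds: 3% of the way along the stretch of the path in which the bonds change, the electronic energy at B3LYP-D3(BJ)/def2-SVP in the gas phase lies 1.9 kcal/mol above the complex of the two partners; C7-C6 measures 2.59 Å (bond order 0.11), C9-C8 measures 3.01 Å (0.05).

Where, then, does the transition state lie? The transition state comes at 20% of the stretch of the path in which the bonds change. How high does it stand? The calculation gives a barrier of 2.6 kcal/mol above the complex of the two partners, in electronic energy at B3LYP-D3(BJ)/def2-SVP in the gas phase. Beside it stands a barrier of 4.8 kcal/mol above the complex of the two partners, in electronic energy at ωB97M-V/def2-TZVP//B3LYP-D3(BJ)/def2-SVP in the gas phase. How far have the forming bonds changed at that saddle point? At the transition state the two forming bonds stand, on average, at 13% of their change in bond order; under 40% counts as early and over 60% as late, so it is early; the per cent of the stretch measures something else, the place on the way.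

Do C7-C6 and C9-C8 change together or one after the other? Along the path C7-C6 changes before C9-C8. In the calculation, C7-C6 reaches half of its change at 44% of the stretch of the path in which the bonds change, and C9-C8 reaches half of its change at 65% of that stretch. Taken as a whole, the path has a single stage.

Return to the same pairs, C7 with C6 and C9 with C8: 98% of the way along the stretch of the path in which the bonds change, the electronic energy at B3LYP-D3(BJ)/def2-SVP in the gas phase lies 70.4 kcal/mol below the complex of the two partners; C7-C6 measures 1.53 Å (bond order 1.05), C9-C8 measures 1.59 Å (0.94). At 98% of that stretch the path is not yet at its end: the energy there lies 21.5 kcal/mol above the minimum at the product end of the path. The step as drawn has a reaction energy of -91.9 kcal/mol between the minima at the two ends of the path, in electronic energy at B3LYP-D3(BJ)/def2-SVP in the gas phase.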